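`[N-:8]=[N+:6]=[O:4].CC(C)/[CH:7]=[CH:2]/C`

Two bonds have to be made, O4-C7 and N8-C2, in the reaction as drawn: `[N-:8]=[N+:6]=[O:4].CC(C)/[CH:7]=[CH:2]/C>>CC(C)[C@H:7]1[O:4][N:6]=[N:8][C@@H:2]1C`. As drawn, from left to right, this step is a 1,3-dipolar cycloaddition of nitrous oxide to an alkene. Take nothing on trust, not even the drawing, and read the labels off it one by one. In nitrous oxide the atoms run N8, N6, O4, with N6 in the centre; N8 bears the formal negative charge, N6 the formal positive charge, and O4 neither. In the alkene C7 and C2 share the double bond; C7 bears the isopropyl group, C2 the methyl group, and each keeps one hydrogen. O4 therefore ends up on the carbon with the isopropyl group, and N8 on the carbon with the methyl group. Nothing is cut outright in the drawing: O4-N6 drops to a single bond, and C7-C2 drops to a single bond. N8-N6 is drawn double on both sides. The drawn product holds a ring of five atoms, C7, O4, N6, N8 and C2, and its formal charges are gone.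

A drawing holds structures alone. Energy and the way between the two ends are for the calculation, whose terms come next. One convention: unless something else is named, barriers are counted from the complex of the two partners and given in electronic energy, in the gas phase, at B3LYP-D3(BJ)/def2-SVP. A second one: by bond order is meant the Wiberg bond order in the IAO basis.

Start with the two pairs of atoms that the new bonds join, O4 with C7 and N8 with C2. How far apart do they stand near the start of the stretch, and at what energy? At 3% of the stretch of the path in which the bonds change, the electronic energy at B3LYP-D3(BJ)/def2-SVP in the gas phase is 15.1 kcal/mol above the complex of the two partners, with O4-C7 at 2.48 Å (bond order 0.05), N8-C2 at 2.45 Å (0.06). The path runs in one stage.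

Where does the transition state lie? The transition state lies at 43% of the stretch of the path in which the bonds change. How far have the bond changes come there? Judged by how far the bond changes have come at the transition state, 39% on average (under 40% early, over 60% late), the transition state is early; the per cent of the stretch says where it lies on the way, which is another measure. How high is the barrier, then? The calculation gives a 26.6 kcal/mol barrier in electronic energy above the complex of the two partners at B3LYP-D3(BJ)/def2-SVP in the gas phase, and right beside it stands a 30.8 kcal/mol barrier in electronic energy above the complex of the two partners at ωB97M-V/def2-TZVP//B3LYP-D3(BJ)/def2-SVP in the gas phase.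

And what do O4-C7 and N8-C2 look like at that saddle point? At 43% of the stretch of the path in which the bonds change, the electronic energy at B3LYP-D3(BJ)/def2-SVP in the gas phase is 26.6 kcal/mol above the complex of the two partners, with O4-C7 at 2.14 Å (bond order 0.31), N8-C2 at 2.02 Å (0.42). At 43% of that stretch the path is not yet at its end: the energy there lies 33.1 kcal/mol above the minimum at the product end of the path. The calculation puts the whole step at a reaction energy that comes to -6.5 kcal/mol in electronic energy between the minima at the two ends of the path at B3LYP-D3(BJ)/def2-SVP in the gas phase.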